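`C[C:5](=[CH:2][CH-:6][N+:7](c1ccc([N+](=O)[O-])cc1)=[CH2:9])[CH3:10]>>C[C:5](/[CH:2]=[CH:6]\[N:7](c1ccc([N+](=O)[O-])cc1)[CH3:9])=[CH2:10]`

`COC(OC)[N+:7](=[CH2:9])[CH-:6][CH:2]=[C:5](C)[CH3:10]>>COC(OC)[N:7]([CH3:9])/[CH:6]=[CH:2]\[C:5](C)=[CH2:10]`

The two reactions shown share their class: either one, taken from left to right as drawn, is a [1,6] shift of hydrogen from a methyl group, cis to the dipole on the far carbon of the vinyl group, to the methylene end of a vinyl azomethine ylide, giving an N-methyl-1-aminodiene.

In both reactions the reacting chain is the same: C9, N7, C6, C2, C5 and C10 in a row, with H10 on C10 and a second methyl group on C5. On the left-hand side, the 4-nitrophenyl member and the dimethoxymethyl member each have the ylide. C9 is a methylene end double-bonded to N7, N7 carries a formal positive charge, C6 carries a formal negative charge, and C2 is double-bonded to C5. The right-hand side of each is the diene, with no formal charge on N7 or C6. The H10-C9 bond forms and the H10-C10 bond breaks, leaving C9 as a methyl group on N7 and C10 as a methylene end on C5. C10-C5 rises to a double bond, as does C2-C6, while C5-C2 drops to a single bond, as does N7-C9.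

The one group that is changed stands on N7, on both sides. In the 4-nitrophenyl member it is a benzene ring joined to N7 through one ring carbon, with a nitro group on the opposite ring carbon. In the dimethoxymethyl member it is a single carbon joined to N7, carrying two methoxy groups and one hydrogen. N7 is itself an atom whose bonds change, one bond from C9 and four bonds from C10.

Two reaction energies within 1.0 kcal/mol of each other are too close to call; otherwise the more negative one is named as the lower; the four reaction energies are electronic energies, computed for the gas phase; a reaction energy is, for both members, the difference between the reactant and the product, each at its lowest located minimum, left-hand side subtracted from right-hand side; the structures of reactants and products were optimised once, at B3LYP-D3(BJ)/def2-SVP, and both levels use them.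

The 4-nitrophenyl member's reaction energy at M06-2X/def2-TZVP amounts to -32.1 kcal/mol, the dimethoxymethyl member's to -26.4 kcal/mol: a difference of 5.7 kcal/mol, and the 4-nitrophenyl member lies lower.

At ωB97M-V/def2-TZVP, -33.2 kcal/mol is computed as the reaction energy of the 4-nitrophenyl member, -28.7 kcal/mol as that of the dimethoxymethyl member: the 4-nitrophenyl member is lower in reaction energy by 4.5 kcal/mol.

The dimethoxymethyl member's reaction energy less the 4-nitrophenyl member's equals the energy of an exchange on paper, in which the dimethoxymethyl member's reaction runs forwards and the 4-nitrophenyl member's backwards.

The step from M06-2X/def2-TZVP to ωB97M-V/def2-TZVP changes the reaction energy of the 4-nitrophenyl member by -1.1 kcal/mol and that of the dimethoxymethyl member by -2.3 kcal/mol; that takes the difference from +5.7 kcal/mol to +4.5 kcal/mol: a change of 1.2 kcal/mol.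

For 58 counted pairs from 63 reactions of the class, this change of level shifts a reaction energy by 1.4 kcal/mol and the difference within a pair by 0.5 kcal/mol, median sizes; in eight pairs out of ten the difference changes by at most 1.1 kcal/mol; for the 51 pairs that can be ranked at M06-2X/def2-TZVP, the ranking at ωB97M-V/def2-TZVP is the same in 49, reversed in none and too close to call in 2; this pair is one of the pairs counted for the class.

In the case of one more pair from this class, the difference at M06-2X/def2-TZVP serves as the estimate at ωB97M-V/def2-TZVP, to within 1.1 kcal/mol eight times out of ten; of the 51 ranked pairs the ranking survives in 49; one reaction energy alone shifts by 1.4 kcal/mol in the median, at least double the 0.5 kcal/mol of a difference; the 1.1 kcal/mol reflects how the differences scatter, not how accurate either level is.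

This pair's own difference changes by 1.2 kcal/mol between the two settings, outside the rule's 1.1 kcal/mol; and the 4-nitrophenyl member keeps the lower reaction energy from M06-2X/def2-TZVP to ωB97M-V/def2-TZVP.

How often such an estimate holds was counted on some computed cases of the class; for further cases it may hold less often.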